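At the saddle point of `C[N:8]=[N+:4]=[N-:6].COB(OC)/[CH:7]=[CH:2]/C>>COB(OC)[C@@H:7]1[N:6]=[N:4][N:8](C)[C@H:2]1C`, the reacting atoms form a ring of five atoms: N8, N4, N6, C7 and C2.

As drawn, from left to right, this step is a 1,3-dipolar cycloaddition of an azide to an alkene.

Which bonds change can be read off the drawing. N8 carries the methyl group of the azide, and N6 is its terminal nitrogen. C7 carries the boron with its two methoxy groups, and C2 carries a methyl group. Two bonds form, N8-C2 and N6-C7. C2-C7 drops to a single bond, and N8-N4 drops to a single bond.

Where was this saddle point found? The saddle point and the minima on both sides were optimised at B3LYP-D3(BJ)/def2-SVP in the gas phase. Every other level here is a single point on those geometries.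

How high is the barrier at the geometry's own level, and what is the reaction energy? Unless something else is named, an energy here is an electronic energy at B3LYP-D3(BJ)/def2-SVP in the gas phase and a barrier is counted from the separated molecules. For this saddle point the calculation gives a barrier of 9.9 kcal/mol at B3LYP-D3(BJ)/def2-SVP in the gas phase, in electronic energy, above the separated molecules. Beside it stands a -28.2 kcal/mol reaction energy at B3LYP-D3(BJ)/def2-SVP in the gas phase, in electronic energy, between the separate, relaxed molecules of the two sides.

What comes out when the basis set is the thing that changes? Take B3LYP-D3(BJ)/6-31G(d). The saddle point now lies at a barrier of 9.4 kcal/mol at B3LYP-D3(BJ)/6-31G(d)//B3LYP-D3(BJ)/def2-SVP in the gas phase, in electronic energy, above the separated molecules. The step carries a -29.2 kcal/mol reaction energy at B3LYP-D3(BJ)/6-31G(d)//B3LYP-D3(BJ)/def2-SVP in the gas phase, in electronic energy, between the separate, relaxed molecules of the two sides. From B3LYP-D3(BJ)/def2-SVP to B3LYP-D3(BJ)/6-31G(d)//B3LYP-D3(BJ)/def2-SVP the barrier, counted from the separated molecules, moves by 0.5 kcal/mol: the two values count as about the same; both barriers are in electronic energy in the gas phase.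

What does PBE0-D3(BJ)/def2-SVP give for the same step? Its answer is a barrier of 9.7 kcal/mol at PBE0-D3(BJ)/def2-SVP//B3LYP-D3(BJ)/def2-SVP in the gas phase, in electronic energy, above the separated molecules. For the two sides of the step there is a -35.8 kcal/mol reaction energy at PBE0-D3(BJ)/def2-SVP//B3LYP-D3(BJ)/def2-SVP in the gas phase, in electronic energy, between the separate, relaxed molecules of the two sides. From B3LYP-D3(BJ)/def2-SVP to PBE0-D3(BJ)/def2-SVP//B3LYP-D3(BJ)/def2-SVP the barrier, counted from the separated molecules, moves by 0.2 kcal/mol: the two values count as about the same; both barriers are in electronic energy in the gas phase.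

And ωB97X-D/def2-SVP? Here the saddle point stands at a barrier of 13.9 kcal/mol at ωB97X-D/def2-SVP//B3LYP-D3(BJ)/def2-SVP in the gas phase, in electronic energy, above the separated molecules. The step carries a -35.2 kcal/mol reaction energy at ωB97X-D/def2-SVP//B3LYP-D3(BJ)/def2-SVP in the gas phase, in electronic energy, between the separate, relaxed molecules of the two sides. From B3LYP-D3(BJ)/def2-SVP to ωB97X-D/def2-SVP//B3LYP-D3(BJ)/def2-SVP the barrier, counted from the separated molecules, rises by 4.0 kcal/mol; both barriers are in electronic energy in the gas phase.

What happens to that last pair of numbers with the basis set of ωB97X-D/def2-TZVP? The calculation now has a barrier of 18.3 kcal/mol at ωB97X-D/def2-TZVP//B3LYP-D3(BJ)/def2-SVP in the gas phase, in electronic energy, above the separated molecules. Across the step lies a -28.1 kcal/mol reaction energy at ωB97X-D/def2-TZVP//B3LYP-D3(BJ)/def2-SVP in the gas phase, in electronic energy, between the separate, relaxed molecules of the two sides. From B3LYP-D3(BJ)/def2-SVP to ωB97X-D/def2-TZVP//B3LYP-D3(BJ)/def2-SVP the barrier, counted from the separated molecules, rises by 8.4 kcal/mol; both barriers are in electronic energy in the gas phase.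

One level remains open: what does M06-2X/def2-TZVP say of this saddle point? It comes out at a barrier of 18.2 kcal/mol at M06-2X/def2-TZVP//B3LYP-D3(BJ)/def2-SVP in the gas phase, in electronic energy, above the separated molecules. The two sides of the step are linked by a -27.5 kcal/mol reaction energy at M06-2X/def2-TZVP//B3LYP-D3(BJ)/def2-SVP in the gas phase, in electronic energy, between the separate, relaxed molecules of the two sides. From B3LYP-D3(BJ)/def2-SVP to M06-2X/def2-TZVP//B3LYP-D3(BJ)/def2-SVP the barrier, counted from the separated molecules, rises by 8.3 kcal/mol; both barriers are in electronic energy in the gas phase.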